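What can be read off the drawing before any number is asked for? The reactant is `C=[C:1](/[CH:4]=[CH:6]\C)[CH:7](C)[OH:9]`. C7 carries a methyl group, the hydroxyl oxygen O9 and a bond to C1. C1 bears a methylene group through a double bond and is joined to C4. C4 is doubly bonded to C6, and C6 ends in a methyl group. The hydrogen H9 sits on O9.

Which bonds must change to reach `C[CH:7]=[O:9]` and `C=[C:1]=[CH:4][CH2:6]C`? C6-H9 forms. O9-H9 breaks, and C7-C1 breaks. C7-O9 rises to a double bond, C1-C4 rises to a double bond, and C4-C6 drops to a single bond. At the transition state the reacting atoms H9, O9, C7, C1, C4 and C6 form a ring of six atoms.

What would one expect from this alone? The forecaster reasoned that all the changes pass through one cyclic arrangement with no intermediate, so the path should run in a single stage. The forecaster thought the cleavage of the carbon-carbon single bond would be the main cost. It reasoned that the cumulated double bonds of the product would weaken the pull toward products, and it expected the extended conjugation to take something off the barrier. On the sequence, the forecaster argued that the hydrogen is light and its bond to oxygen polar, so O9-H9 would change before C7-C1. The forecaster concluded that the transition state would be central.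

Two conventions have to be fixed before anything is quoted. For the energies, energies are given in electronic energy at B3LYP-D3(BJ)/def2-SVP in the gas phase, unless something else is named, and a barrier is counted from the minimum at the reactant end of the path. For the bonds, bond orders are Wiberg bond orders in the IAO basis.

Where do the three bonds that form or break stand at a point near the reactant end? In the calculation, at 26% of the stretch of the path in which the bonds change the electronic energy at B3LYP-D3(BJ)/def2-SVP in the gas phase is 26.2 kcal/mol above the minimum at the reactant end of the path, with C6-H9 at 1.73 Å (bond order 0.09), O9-H9 at 1.00 Å (0.75), C7-C1 at 1.84 Å (0.81).

What has to be known next is where the top of the path lies. By the computed path, the transition state comes at 55% of the stretch of the path in which the bonds change. Concerning that position, the blind forecast that the transition state would be central holds: judged by how far the bond changes have come, the transition state is central.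

Do the bonds take turns on the way there? The sceptic wants the midpoint of each bond's change. For the hydrogen's old bond, O9-H9 reaches half of its change at 53% of the stretch of the path in which the bonds change; for the carbon-carbon bond, C7-C1 reaches half of its change at 52% of that stretch. The blind forecast that O9-H9 would change before C7-C1 along the path stays open: the calculation does not settle it. At the top itself, O9-H9 and C7-C1 are about equally far along at the transition state.

How many stages does the path have? The blind forecast that the path would run in one stage holds: along the path the bonds change in one stage.

How high is the top? The optimised saddle point stands for a 49.4 kcal/mol barrier in electronic energy above the minimum at the reactant end of the path at B3LYP-D3(BJ)/def2-SVP in the gas phase. A second level on the same geometry yields a 57.1 kcal/mol barrier in electronic energy above the minimum at the reactant end of the path at ωB97M-V/def2-TZVP//B3LYP-D3(BJ)/def2-SVP in the gas phase. As to the height, the blind forecast of 38.0 kcal/mol for the barrier in electronic energy above the minimum at the reactant end of the path at B3LYP-D3(BJ)/def2-SVP in the gas phase lies 11.4 kcal/mol under the calculated value.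

What remains to be looked at is the product end, where the two fragments part and H9 rests on carbon: at 98% of the stretch of the path in which the bonds change the electronic energy at B3LYP-D3(BJ)/def2-SVP in the gas phase is 32.0 kcal/mol above the minimum at the reactant end of the path, with C6-H9 at 1.10 Å (bond order 0.87), O9-H9 at 1.87 Å (0.04), C7-C1 at 2.51 Å (0.06).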